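Begin with what sits where in `CN(C)/[CH:6]=[CH:2]/[CH:1]=[CH2:3].FC[CH:5]=[O:4]>>CN(C)[C@H:6]1[CH:2]=[CH:1][CH2:3][C@H:5](CF)[O:4]1`. C6 carries the dimethylamino group, and C3 is a bare methylene end of the same diene. C5 carries the fluoromethyl group and is double-bonded to O4. Two bonds must form, C3-C5 and C6-O4, and the product is a six-membered ring. C1-C2 rises to a double bond, while C3-C1, C2-C6 and C5-O4 each drop to a single bond.

As drawn, from left to right, this step is a hetero-Diels-Alder reaction of a diene with a heterodienophile.

What could be claimed before any energy? The forecaster reasoned that the lone pair of the dimethylamino group would feed through the diene and make C3 the nucleophilic end. It reasoned that the fluoromethyl group would withdraw from the aldehyde and leave C5 the electrophilic site. It expected this matched push-pull pairing to lower the barrier against an unactivated diene with an aldehyde. For the reaction energy, the forecaster reasoned that two pi bonds becoming two sigma bonds should run clearly downhill. It expected a gain from C6 carrying both the nitrogen and the ring oxygen, and it expected a cost from the lost conjugation of the aminodiene.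

First the terms of the count: what follows is electronic energy at ωB97M-V/def2-TZVP on geometries from B3LYP-D3(BJ)/def2-SVP in the gas phase, with each barrier counted from the separated molecules, wherever nothing else is named. How high is the saddle point? The calculation gives an 11.4 kcal/mol barrier at ωB97M-V/def2-TZVP//B3LYP-D3(BJ)/def2-SVP in the gas phase, in electronic energy, above the separated molecules. The blind forecast of 12.0 kcal/mol for the barrier in electronic energy above the separated molecules at ωB97M-V/def2-TZVP//B3LYP-D3(BJ)/def2-SVP in the gas phase lies 0.6 kcal/mol over the calculated value and counts as a hit.

What changes once nuclear motion is counted? Next comes a 13.9 kcal/mol barrier at ωB97M-V/def2-TZVP//B3LYP-D3(BJ)/def2-SVP in the gas phase, in electronic energy with zero-point energy, above the separated molecules. The enthalpy of activation is the heat that must go in, at constant pressure, to bring the reactants to the transition state. That quantity appears as a 13.0 kcal/mol barrier at ωB97M-V/def2-TZVP//B3LYP-D3(BJ)/def2-SVP in the gas phase, in enthalpy, above the separated molecules. What of free energy? The climb there comes out as a 26.8 kcal/mol barrier at ωB97M-V/def2-TZVP//B3LYP-D3(BJ)/def2-SVP in the gas phase, in free energy (harmonic, 1 atm), above the separated molecules. Another treatment of the low modes brings a 27.5 kcal/mol barrier at ωB97M-V/def2-TZVP//B3LYP-D3(BJ)/def2-SVP in the gas phase, in free energy (low modes after Grimme, 1 atm), above the separated molecules. Moving the standard state brings a 24.9 kcal/mol barrier at ωB97M-V/def2-TZVP//B3LYP-D3(BJ)/def2-SVP in the gas phase, in free energy (harmonic, 1 M), above the separated molecules. Both changes at once bring a 25.6 kcal/mol barrier at ωB97M-V/def2-TZVP//B3LYP-D3(BJ)/def2-SVP in the gas phase, in free energy (low modes after Grimme, 1 M), above the separated molecules.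

So far the zero has been the separated molecules. Is that the right zero? The two partners also form a complex at the reactant end of the path. The saddle point also carries a 14.5 kcal/mol barrier at ωB97M-V/def2-TZVP//B3LYP-D3(BJ)/def2-SVP in the gas phase, in electronic energy, above the complex of the two partners. The same zero carries a 19.3 kcal/mol barrier at ωB97M-V/def2-TZVP//B3LYP-D3(BJ)/def2-SVP in the gas phase, in free energy (harmonic, 1 M), above the complex of the two partners.

Where does the step lead? The path closes with a -25.6 kcal/mol reaction energy at ωB97M-V/def2-TZVP//B3LYP-D3(BJ)/def2-SVP in the gas phase, in electronic energy, between the minima at the two ends of the path. The same ends carry a -21.6 kcal/mol reaction energy at B3LYP-D3(BJ)/def2-SVP in the gas phase, in electronic energy, between the minima at the two ends of the path. The step also carries a -28.6 kcal/mol reaction energy at ωB97M-V/def2-TZVP//B3LYP-D3(BJ)/def2-SVP in the gas phase, in electronic energy, between the separate, relaxed molecules of the two sides. The blind forecast of -22.0 kcal/mol for the reaction energy in electronic energy between the separate, relaxed molecules of the two sides at ωB97M-V/def2-TZVP//B3LYP-D3(BJ)/def2-SVP in the gas phase lies 6.6 kcal/mol over the calculated value.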